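What has to happen across `C/[N+:5]([CH2-:8])=[CH:6]\C#N.C/[CH:7]=[CH:2]/[N+](=O)[O-]>>C[N:5]1[CH2:8][C@@H:7](C)[C@H:2]([N+](=O)[O-])[C@@H:6]1C#N`, and how high is its barrier?

Start with the bonds that have to be made and broken. C6-C2 forms and C8-C7 forms: two new bonds in this step. No bond breaks. C2-C7 drops to a single bond.

Now see where those labels sit, taking one molecule at a time. In `C/[N+:5]([CH2-:8])=[CH:6]\C#N` the nitrogen N5 carries a methyl group and a formal positive charge. C8 is a methylene end bonded to N5, with a formal negative charge. C6 is joined to N5 by a double bond and carries the cyano group. The chain C8, N5, C6 has three atoms, and its two ends are the carbons that take on new bonds.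

In `C/[CH:7]=[CH:2]/[N+](=O)[O-]` C2 carries the nitro group, C7 carries a methyl group, and a double bond joins the two carbons. Each end of the chain meets one carbon of that double bond: C6 joins C2, and C8 joins C7.

Walk round `C[N:5]1[CH2:8][C@@H:7](C)[C@H:2]([N+](=O)[O-])[C@@H:6]1C#N` and you pass N5, C8, C7, C2 and C6 and return to N5, a five-membered ring with one nitrogen in it. N5 now has three single bonds, to C8, to C6 and to its methyl group, and the formal charges on N5 and C8 are gone. The nitro group stays on C2, the cyano group stays on C6, and the methyl group stays on C7. In the product C6, C2 and C7 are stereocentres as drawn.

All of this passes through one saddle point, and the transition state there has the endo shape. That brings us to the height you asked about.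

Energies are electronic, at B3LYP-D3(BJ)/def2-SVP; the barrier is counted from the complex of the two partners; each number in a solvent rests on single points at the gas-phase geometries and is set against the gas phase; 0.5 kcal/mol or less counts as about the same. The calculation finds a barrier of 2.2 kcal/mol in the gas phase for this step. The conductor-like model leaves the barrier unchanged to the tenth of a kcal/mol in acetonitrile and leaves it unchanged to the tenth of a kcal/mol in toluene: both count as about the same as in the gas phase. SMD raises the barrier by 0.1 kcal/mol in acetonitrile and raises it by 0.1 kcal/mol in toluene: both count as about the same as in the gas phase. Which of the two continuum models is used, the conductor-like one or SMD, moves the barrier by no more than 0.5 kcal/mol for either solvent. Charges are IAO charges. The labelled atoms are N5, C6 and C8 of `[CH2-:8]/[N+:5](C)=[CH:6]/C#N` and C2 and C7 of `C/[CH:7]=[CH:2]/[N+](=O)[O-]`, and at them C6-C2 and C8-C7 form and C2-C7 drops to a single bond. Signs aside, the labelled atoms bear about as much charge at the transition state as at the reactant end of the path. Of every 100 steps computed alike whose labelled atoms bear about as much charge, signs aside, at the transition state, acetonitrile in the conductor-like model lowers the barrier in 51, leaves it about the same in 33 and raises it in 16: this step is one of the 33 with about the same barrier; in SMD acetonitrile leaves this step's barrier about the same.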